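`C[c:2]1[n:1][n:5][n:7](-c2ccccc2[N+](=O)[O-])[n:9]1`

I start with the structures. The reactant holds a five-membered ring of four nitrogens and one carbon. C2 carries the methyl group. N7 carries a phenyl ring, and that phenyl ring has a nitro group on the carbon next to its point of attachment. N9 stands between C2 and N7, and N1 and N5 are the other two ring nitrogens. Here is the reaction as drawn: `C[c:2]1[n:1][n:5][n:7](-c2ccccc2[N+](=O)[O-])[n:9]1>>C[C:2]#[N+:9][N-:7]c1ccccc1[N+](=O)[O-].[N:1]#[N:5]`. The step drawn here, read from left to right, is a loss of dinitrogen from a 2,5-disubstituted tetrazole to a nitrile imine.

Now I read off what must change. C2-N1 breaks and N7-N5 breaks. N1 and N5 leave as one molecule, `N#N`. The other product keeps C2, N9 and N7 in a chain, with a triple bond drawn at C2-N9, a positive formal charge on N9 and a negative one on N7. The phenyl ring and its nitro group stay as drawn.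

That settles the bonds. It leaves the energy open, and I put that as questions. How high is the saddle point of this step? From which point do I count it? What does the number become on the same geometries at other levels? What does a continuum medium do to it? Where does the step end?

I need a convention before any energy. Energies are given in electronic energy at ωB97M-V/def2-TZVP//B3LYP-D3(BJ)/def2-SVP in the gas phase, unless something else is named, and a barrier is counted from the reactant at its lowest located minimum.

I take the main number for this saddle point now: the calculation gives a barrier in electronic energy above the reactant at its lowest located minimum at ωB97M-V/def2-TZVP//B3LYP-D3(BJ)/def2-SVP in the gas phase that comes to 42.1 kcal/mol.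

Next comes the starting point. The path has a minimum at its reactant end, and I treat that minimum as a zero of its own. From there I write down a barrier in electronic energy above the minimum at the reactant end of the path at ωB97M-V/def2-TZVP//B3LYP-D3(BJ)/def2-SVP in the gas phase that comes to 42.1 kcal/mol.

Now I hold the geometries still and change the level. With the saddle point and the minima on both sides kept as optimised at B3LYP-D3(BJ)/def2-SVP, the barrier in electronic energy above the reactant at its lowest located minimum in the gas phase comes to 33.7 kcal/mol at B3LYP-D3(BJ)/def2-SVP, 33.6 kcal/mol at B3LYP/6-31G(d), 39.9 kcal/mol at M06-2X/def2-TZVP, 41.6 kcal/mol at ωB97X-D/6-311+G(d,p) and 42.1 kcal/mol at ωB97M-V/def2-TZVP. I take the shifts one by one, each against the level of the geometry. To begin, going from B3LYP-D3(BJ)/def2-SVP to B3LYP/6-31G(d)//B3LYP-D3(BJ)/def2-SVP, in electronic energy in the gas phase, moves the barrier, counted from the reactant at its lowest located minimum, by 0.1 kcal/mol, which counts as about the same. Next, going from B3LYP-D3(BJ)/def2-SVP to M06-2X/def2-TZVP//B3LYP-D3(BJ)/def2-SVP, in electronic energy in the gas phase, raises the barrier, counted from the reactant at its lowest located minimum, by 6.2 kcal/mol. Then, going from B3LYP-D3(BJ)/def2-SVP to ωB97X-D/6-311+G(d,p)//B3LYP-D3(BJ)/def2-SVP, in electronic energy in the gas phase, raises the barrier, counted from the reactant at its lowest located minimum, by 7.9 kcal/mol.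

The medium is my last question on the barrier. I go through two solvents, each with two continuum models. For the first solvent, going from the gas phase to a conductor-like polarizable continuum model of toluene at B3LYP-D3(BJ)/def2-SVP, in electronic energy, raises the barrier, counted from the reactant at its lowest located minimum, by 1.2 kcal/mol, and going from the gas phase to the SMD (solvation model based on density) continuum model of toluene at B3LYP-D3(BJ)/def2-SVP, in electronic energy, raises the barrier, counted from the reactant at its lowest located minimum, by 2.4 kcal/mol. For the second solvent, going from the gas phase to a conductor-like polarizable continuum model of acetonitrile at B3LYP-D3(BJ)/def2-SVP, in electronic energy, raises the barrier, counted from the reactant at its lowest located minimum, by 2.2 kcal/mol, and going from the gas phase to the SMD (solvation model based on density) continuum model of acetonitrile at B3LYP-D3(BJ)/def2-SVP, in electronic energy, raises the barrier, counted from the reactant at its lowest located minimum, by 3.6 kcal/mol.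

That leaves the end of the path. The step carries a 13.2 kcal/mol reaction energy in electronic energy between the minima at the two ends of the path at ωB97M-V/def2-TZVP//B3LYP-D3(BJ)/def2-SVP in the gas phase. It also carries a 10.1 kcal/mol reaction energy in electronic energy between the minima at the two ends of the path at B3LYP-D3(BJ)/def2-SVP in the gas phase.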